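`Br[C:6]#[N+:8][O-:9].N#CC/[N:7]=[CH:5]/c1ccccc1`

What does putting a bromine in place of the hydrogen on the carbon end of the nitrile oxide do to its ring closure with the imine?

Start with the ring of atoms in which the bonds change. It has five members: C6, N8 and O9 from the nitrile oxide, and N7 and C5 from the imine, which carries the cyanomethyl group on N7 and the phenyl group on C5. Here is the bromo member as drawn: `Br[C:6]#[N+:8][O-:9].N#CC/[N:7]=[CH:5]/c1ccccc1>>N#CC[N:7]1[C:6](Br)=[N:8][O:9][C@H:5]1c1ccccc1`. Two bonds form, C6-N7 and O9-C5, and they close the ring. N7-C5 drops to a single bond.

The hydrogen member is the same reaction with a hydrogen atom in place of the bromine on C6. Nothing else differs. The varied group therefore sits directly on an atom that gains a bond, C6. The other new bond starts from O9, two atoms along from C6 through N8.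

Three questions are open. What happens to the barrier? What happens at the transition state, bond by bond? Where does each reaction end?

Take the barrier. The setting, unless another is named: electronic energy, ωB97M-V/def2-TZVP//B3LYP-D3(BJ)/def2-SVP, the gas phase, with a barrier measured from the separated molecules. Going from the hydrogen member to the bromo member lowers the barrier in electronic energy above the separated molecules at ωB97M-V/def2-TZVP//B3LYP-D3(BJ)/def2-SVP in the gas phase by 1.4 kcal/mol, from 12.1 kcal/mol to 10.7 kcal/mol.

Now look at each transition state. By bond order is meant the Wiberg bond order in the IAO basis, by charge the IAO charge, at B3LYP-D3(BJ)/def2-SVP. The transition state is early in both members.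

The group that varies stands on C6. The bond to ask about next is C6-N7. How long is it in each member? The optimised structures have a C6-N7 distance of 2.00 Å at the transition state of the hydrogen member and a C6-N7 distance of 2.03 Å at the transition state of the bromo member.

What of O9-C5, the other new bond, and of the charges on the atoms of the ring? The two members are about the same in the O9-C5 distance, the charge on C6, the charge on N7 and the charge on C5, all at the transition state. One bond-forming atom remains, O9, the oxygen of the nitrile oxide. The two transition states carry O9 with a charge of -0.36 e at the transition state of the hydrogen member and O9 with a charge of -0.34 e at the transition state of the bromo member.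

Now the end of the path. The bromo member ends in `N#CC[N:7]1[C:6](Br)=[N:8][O:9][C@H:5]1c1ccccc1` and the hydrogen member in `N#CC[N:7]1[CH:6]=[N:8][O:9][C@H:5]1c1ccccc1`, each with a five-membered ring that holds a double bond between C6 and N8. The reaction energy in electronic energy between the separate, relaxed molecules of the two sides at ωB97M-V/def2-TZVP//B3LYP-D3(BJ)/def2-SVP in the gas phase for the bromo member, -47.7 kcal/mol, is lower than that for the hydrogen member, -40.0 kcal/mol.

The pair of barriers also exists for the method that produced the geometries: the barrier in electronic energy above the separated molecules at B3LYP-D3(BJ)/def2-SVP in the gas phase for the hydrogen member, 7.9 kcal/mol, is higher than that for the bromo member, 5.3 kcal/mol.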